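I start with what the drawing gives me. The two reactants are `CC(=O)N(C)[C:5]1=[CH:9][C@@H:8]2[CH:3]=[CH:7][C@H:2]1O2` and `Fc1cc(F)cc([C:5]2=[CH:9][C@H:8]3[CH:3]=[CH:7][C@@H:2]2O3)c1`. Each has an oxygen bridge between C2 and C8, and each must give up acetylene, `[CH:3]#[CH:7]`, to leave a furan. Two bonds must break: C8-C3 and C2-C7. The varied group stands on C5: acetyl(methyl)amino in one member, 3,5-difluorophenyl in the other. C5 is double-bonded to C9 and singly bonded to C2. So the group sits next to C2, an atom that must lose a bond, and C5 itself keeps all of its bonds.

The forecaster pictured some positive character on the forming furan, near the bridgeheads. It expected a group that pushes electron density into the C5-C9 bond to help the transition state more than the reactant. It reasoned that the nitrogen lone pair of the acetyl(methyl)amino group would feed that bond and the growing furan. It judged the 3,5-difluorophenyl group to be mildly electron-withdrawing, and it expected a small net help from that group. The forecaster concluded that the acetyl(methyl)amino member would have the lower barrier. It guessed at the size of the gap too.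

Now the energies. Energies are given in electronic energy at ωB97M-V/def2-TZVP//B3LYP-D3(BJ)/def2-SVP in the gas phase, unless something else is named, and a barrier is counted from the reactant at its lowest located minimum. The blind forecast that the acetyl(methyl)amino member would have the lower barrier does not hold: the barrier in electronic energy above the reactant at its lowest located minimum at ωB97M-V/def2-TZVP//B3LYP-D3(BJ)/def2-SVP in the gas phase for the acetyl(methyl)amino member, 43.4 kcal/mol, is higher than that for the 3,5-difluorophenyl member, 41.6 kcal/mol. As for the size of the gap, the blind forecast of 2.0 kcal/mol for the gap by which the acetyl(methyl)amino member would lie below the other, both barriers taken in electronic energy above the reactant at its lowest located minimum at ωB97M-V/def2-TZVP//B3LYP-D3(BJ)/def2-SVP in the gas phase, came out 3.8 kcal/mol too large. The barrier in electronic energy above the reactant at its lowest located minimum at ωB97M-V/def2-TZVP//B3LYP-D3(BJ)/def2-SVP in the gas phase of the acetyl(methyl)amino member lies 1.8 kcal/mol above that of the 3,5-difluorophenyl member.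

I turn to the transition states. I take the bond beside the group, C2-C7. C2-C7 at the transition state of the acetyl(methyl)amino member, 2.14 Å, is longer than that bond at the transition state of the 3,5-difluorophenyl member, 2.09 Å. Then I take the other breaking bond, C8-C3. C8-C3 at the transition state of the acetyl(methyl)amino member, 2.19 Å, is shorter than that bond at the transition state of the 3,5-difluorophenyl member, 2.23 Å. Now I look inside each member. C8-C3 at the transition state of the 3,5-difluorophenyl member, 2.23 Å, is longer than C2-C7, 2.09 Å. C2-C7 at the transition state of the acetyl(methyl)amino member, 2.14 Å, is shorter than C8-C3, 2.19 Å.

Lengths are one measure, and I want a second one for how far each bond has come. Here, by bond order is meant the Wiberg bond order in the IAO basis, at B3LYP-D3(BJ)/def2-SVP. At the transition state of the acetyl(methyl)amino member, C8-C3 and C2-C7 are about equally far along. The two members are about the same in the share of its change in bond order that C8-C3 has made and the share of its change in bond order that C2-C7 has made, all at the transition state.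

Where does the step end? The reaction energy in electronic energy between the separate, relaxed molecules of the two sides at ωB97M-V/def2-TZVP//B3LYP-D3(BJ)/def2-SVP in the gas phase for the acetyl(methyl)amino member, 19.1 kcal/mol, is higher than that for the 3,5-difluorophenyl member, 16.2 kcal/mol.

I finish with the other set of barriers. The barrier in electronic energy above the reactant at its lowest located minimum at B3LYP-D3(BJ)/def2-SVP in the gas phase for the acetyl(methyl)amino member, 38.6 kcal/mol, is higher than that for the 3,5-difluorophenyl member, 36.8 kcal/mol.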